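What does the transition state look like when these two molecules meet, and what does it cost to get there?

On seeing the two structures, the forecaster thought of a dipole closing onto a triple bond. Let us name the players before we follow that thought. Partner A is `C/[N:4]=[N+:5](/C)[O-:2]`, which bears O2, N4 and N5, and partner B is `[CH:6]#[C:7]OC`, which bears C6 and C7. In partner A, N5 carries the formal positive charge, O2 carries the formal negative charge, and N4 is double-bonded to N5. In partner B, C6 is the terminal carbon of the triple bond and C7 carries the methoxy group. Two new bonds, N4-C6 and O2-C7, close a ring of five atoms. N4-N5 drops to a single bond and C6-C7 drops to a double bond.

The forecaster reasoned that N4 and O2 would be the two ends of the dipole. It reasoned that the methoxy group would make C6 the nucleophilic end of the alkyne and C7 the electrophilic end. In the forecaster's view, O2 would be the nucleophilic end of the dipole, and N4 would be the end that accepts electron density. The forecaster concluded that these pairings would be matched. The forecaster expected N4-C6 to be the shorter contact at the transition state, since the main charge transfer should run through it. The forecaster expected O2-C7 to be the longer contact, because a weakly basic oxygen would be meeting a carbon already stabilized by the methoxy group. The forecaster guessed a distance for each of these two contacts. The forecaster pictured the transition state as central, midway along the path. The forecaster argued that this dipole would be reluctant, because its oxygen would be held tightly on a positive nitrogen. It thought the alkyne would be a less reactive partner than an alkene of the same substitution. From all this it guessed a barrier counted from the complex of the two partners.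

Now to the calculation, starting with the geometry. The saddle point between the two ends has a single imaginary frequency of 505i cm-1, and along the path the bonds change in one stage. Take the nitrogen-carbon contact next. The optimised structure has an N4-C6 distance of 2.06 Å at the transition state. The forecast of 2.12 Å for N4-C6 is 0.06 Å longer than the calculated value and counts as a hit. On the oxygen side the same structure has an O2-C7 distance of 2.10 Å. The forecast of 2.38 Å for O2-C7 is 0.28 Å longer than the calculated value. Once the ring has closed, the two contacts stand as an N4-C6 distance of 1.44 Å at the product end of the path and an O2-C7 distance of 1.37 Å.

How far have the bonds come at the saddle point? A word on the measures comes first: the charges are IAO charges and the bond orders are of Wiberg's kind, in the IAO basis, at B3LYP-D3(BJ)/def2-SVP. The new contacts carry an N4-C6 bond order of 0.41 at the transition state and an O2-C7 bond order of 0.33. The bonds of the old framework stand at an N4-N5 bond order of 1.34, a C6-C7 bond order of 2.30 and an N5-O2 bond order of 1.21. N4-C6 makes up 57% of the stretching of the two forming bonds in the imaginary mode, and O2-C7 makes up 43% of the stretching of the two forming bonds in the imaginary mode. Measured against the two ends of the path, N4-C6 stands at 40% of its change in bond order at the transition state, and O2-C7 stands at 32% of its change in bond order. On average the two forming bonds stand at 36% of their change in bond order. The blind forecast that the transition state would be central does not hold: the transition state is early.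

What about the electrons of the two partners? Partner A has the HOMO of partner A at -7.0 eV at B3LYP-D3(BJ)/def2-SVP and the LUMO of partner A at -1.1 eV at B3LYP-D3(BJ)/def2-SVP. Partner B has the HOMO of partner B at -6.6 eV at B3LYP-D3(BJ)/def2-SVP and the LUMO of partner B at 1.3 eV at B3LYP-D3(BJ)/def2-SVP. The gap from the HOMO of partner A to the LUMO of partner B at B3LYP-D3(BJ)/def2-SVP, 8.4 eV, is larger than the gap from the HOMO of partner B to the LUMO of partner A at B3LYP-D3(BJ)/def2-SVP, 5.5 eV. As for the charge that crosses between them, partner A has taken up 0.04 e of charge at the transition state, and partner B has given up 0.04 e of charge at the transition state.

That leaves the cost of the step. Unless something else is named, an energy here is an electronic energy at ωB97M-V/def2-TZVP on geometries from B3LYP-D3(BJ)/def2-SVP in the gas phase, and a barrier is counted from the complex of the two partners. For the whole step the calculation gives a reaction energy of -35.0 kcal/mol in electronic energy between the minima at the two ends of the path at ωB97M-V/def2-TZVP//B3LYP-D3(BJ)/def2-SVP in the gas phase. With the saddle point and the minima on both sides kept as optimised at B3LYP-D3(BJ)/def2-SVP, the barrier in electronic energy above the complex of the two partners in the gas phase comes to 28.4 kcal/mol at B3LYP-D3(BJ)/def2-SVP, 29.3 kcal/mol at B3LYP/6-31G(d), 33.2 kcal/mol at M06-2X/def2-TZVP, 32.0 kcal/mol at ωB97X-D/def2-SVP and 32.3 kcal/mol at ωB97M-V/def2-TZVP. The blind forecast of 21.0 kcal/mol for the barrier in electronic energy above the complex of the two partners at ωB97M-V/def2-TZVP//B3LYP-D3(BJ)/def2-SVP in the gas phase lies 11.3 kcal/mol under the calculated value.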